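The forecaster thought first of a single transition state. Here is the drawing behind that thought: `C[C:1]([CH:7]=[CH2:2])=[CH2:3].CC[C:5]#[C:4]C(=O)C(F)(F)F>>CC[C:5]1=[C:4](C(=O)C(F)(F)F)[CH2:3][C:1](C)=[CH:7][CH2:2]1`. The step drawn here, read from left to right, is a Diels-Alder reaction with an alkyne as the dienophile. Turning an acyl group about its bond to the alkyne carbon can give more than one saddle point, and only one of them is given here, so its barrier is not shown to be the lowest; a check of eight reactions of amide, aldehyde, trifluoromethyl ketone and diester alkynes (b3lyp-d3bj with def2-svp, up to five starts each) found two to four, the two lowest about the same in height on six, close on two.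

Let us read the drawing slowly at the board. Partner A is `[CH2:2]=[CH:7][C:1](=[CH2:3])C`, which bears C1, C2, C3 and C7, and partner B is `CC[C:5]#[C:4]C(=O)C(F)(F)F`, which bears C4 and C5. In partner A the methyl group is attached to C1, C1 is doubly bonded to the methylene end C3, and C7 is doubly bonded to the methylene end C2. In partner B the ketone carbon with its trifluoromethyl group is attached to C4, and an ethyl group is attached to C5. C2-C5 forms and C3-C4 forms, so a ring of six carbons closes. C7-C1 rises to a double bond, C2-C7 drops to a single bond, C1-C3 drops to a single bond and C5-C4 drops to a double bond.

Now we retrace the forecaster's path from these structures. The forecaster reasoned that the trifluoromethyl ketone would polarise the triple bond strongly and leave C5 as the more electrophilic end. The forecaster expected C3 beside the methyl-bearing C1 to be the more nucleophilic end of partner A. The forecaster judged the pairing of C3 with C4 and of C2 with C5 to be mismatched. The forecaster reasoned that alkynes would be sluggish partners and that the mismatch would cost a little extra on the barrier. The forecaster expected C2-C5 to be the shorter forming bond and C3-C4 the longer one, since the carbonyl polarisation should dominate. The forecaster concluded that both distances would lie roughly midway and that the transition state would be central.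

We turn now to the calculation, and to the height of the climb. Unless something else is named, barriers are counted from the separated molecules and given in electronic energy, in the gas phase, at ωB97M-V/def2-TZVP//B3LYP-D3(BJ)/def2-SVP. Five methods go on the board, and the barrier in electronic energy above the separated molecules in the gas phase, always with the saddle point and the minima on both sides as optimised at B3LYP-D3(BJ)/def2-SVP, comes to 11.6 kcal/mol at B3LYP-D3(BJ)/def2-SVP, 20.4 kcal/mol at B3LYP/6-31G(d), 10.3 kcal/mol at B3LYP-D3(BJ)/6-31G(d), 17.0 kcal/mol at M06-2X/6-311+G(d,p) and 19.1 kcal/mol at ωB97M-V/def2-TZVP. The blind forecast of 19.0 kcal/mol for the barrier in electronic energy above the separated molecules at ωB97M-V/def2-TZVP//B3LYP-D3(BJ)/def2-SVP in the gas phase turned out 0.1 kcal/mol too low, which counts as a hit.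

Beyond that saddle point the calculation reaches a reaction energy of -63.8 kcal/mol between the separate, relaxed molecules of the two sides, in electronic energy at ωB97M-V/def2-TZVP//B3LYP-D3(BJ)/def2-SVP in the gas phase. What happens when the gas phase gives way to a continuum? Going from the gas phase to the SMD (solvation model based on density) continuum model of toluene at B3LYP-D3(BJ)/def2-SVP, in electronic energy, moves the barrier, counted from the separated molecules, by 0.2 kcal/mol: the two values count as about the same, and going from the gas phase to the SMD (solvation model based on density) continuum model of acetonitrile at B3LYP-D3(BJ)/def2-SVP, in electronic energy, moves the barrier, counted from the separated molecules, by 0.7 kcal/mol: the two values count as about the same.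

Next we take the saddle point apart into its two partners and ask what each one pays. The 16.4 kcal/mol of electronic energy to distort partner A, the 14.2 kcal/mol of electronic energy to distort partner B and the electronic interaction energy of -19.0 kcal/mol between them add up to the barrier of 11.6 kcal/mol in electronic energy above the separated molecules at B3LYP-D3(BJ)/def2-SVP in the gas phase. The electronic distortion energy of partner B at B3LYP-D3(BJ)/def2-SVP in the gas phase, 14.2 kcal/mol, is smaller than that of partner A, 16.4 kcal/mol.

Which frontier orbitals face each other across the two partners? The calculation places the HOMO of partner A at -6.4 eV at B3LYP-D3(BJ)/def2-SVP and the LUMO of partner B at -2.4 eV at B3LYP-D3(BJ)/def2-SVP. The gap from the HOMO of partner B to the LUMO of partner A at B3LYP-D3(BJ)/def2-SVP, 7.3 eV, is larger than the gap from the HOMO of partner A to the LUMO of partner B at B3LYP-D3(BJ)/def2-SVP, 4.0 eV.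

Charges are IAO charges and bond orders are Wiberg bond orders in the IAO basis, at B3LYP-D3(BJ)/def2-SVP. Then we follow the electrons. Partner A has given up 0.19 e of charge at the transition state, and partner B has taken up 0.19 e of charge at the transition state.

Now the two new bonds, one at a time. The optimised structure has C2-C5 at 2.08 Å at the transition state. The forecast of 2.22 Å for C2-C5 turned out 0.14 Å too long, which counts as a hit. The other forming bond appears with C3-C4 at 2.58 Å. The forecast of 2.38 Å for C3-C4 turned out 0.20 Å too short. For scale we set beside them C2-C5 at 1.51 Å at the product end of the path and C3-C4 at 1.52 Å.

How far have these bonds come? The saddle point carries a C2-C5 bond order of 0.40 at the transition state and a C3-C4 bond order of 0.17. Around the ring of six reacting atoms we find a C7-C1 bond order of 1.29, a C2-C7 bond order of 1.49 and a C1-C3 bond order of 1.59. The two alkyne carbons share a C5-C4 bond order of 2.34. C2-C5 has covered 39% of the way to its product bond order, and C3-C4 has covered 17% of the way to its product bond order. On average the two forming bonds stand at 28% of their change in bond order. The blind forecast that the transition state would be central does not hold: the saddle point is early.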